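How far along its path does the saddle point of this step lie, and where does that place the step among its like?

At the reactant end of the path, before any bond has started to change, there are two intact molecules, the alcohol `OCC1CC1` and the aldehyde `CC=O`. With the reacting atoms labelled, the reaction as drawn is `C1CC1[CH2:7][OH:5].C[CH:1]=[O:2]>>C1CC1[CH:7]=[O:5].C[CH2:1][OH:2]`. As drawn, from left to right, this step is an uncatalysed transfer of two hydrogens from an alcohol to a carbonyl group.

The alcohol is cyclopropylmethanol. It contains a cyclopropane ring, three carbons closed on themselves. In the labelled structure, C7 is the carbon that bears the hydroxyl group: it is bonded to O5, to H7, to one other hydrogen and to a carbon of the cyclopropyl group. O5 carries H5. The aldehyde is acetaldehyde: C1 carries a methyl group and one hydrogen and is doubly bonded to O2. At the reacting atoms, then, the alcohol bears a cyclopropyl group on C7, and the aldehyde bears a methyl group on C1. O2 carries no hydrogen at this end of the path.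

Now the bonds. H7-C7 breaks, and O5-H5 breaks. H7-C1 forms, and H5-O2 forms. H7 thus passes from carbon to carbon, and H5 passes from oxygen to oxygen. C7-O5 rises to a double bond, and C1-O2 drops to a single bond. All of these changes belong to the same step.

At the product end stand the aldehyde `[O:5]=[CH:7]C1CC1`, which is cyclopropanecarbaldehyde, and the alcohol `C[CH2:1][OH:2]`, which is ethanol. C7 there carries O5 as a carbonyl oxygen, one hydrogen and the cyclopropyl group. C1 carries the methyl group, its original hydrogen, the former H7 and O2, and O2 carries the former H5. The cyclopropyl and methyl groups stay in place on their carbons as drawn. The two molecules have exchanged roles: an alcohol and an aldehyde go in, and an aldehyde and an alcohol come out.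

At B3LYP-D3(BJ)/def2-SVP in the gas phase: electronic energies, counted from the complex of the two partners; a bond's progress is the share made of its change in Wiberg bond order between the path's two ends. 28.8 kcal/mol up to the saddle point, -3.6 kcal/mol from end to end of the path. The saddle point in numbers: H7-C1 1.35 Å (bond order 0.46), H5-O2 1.21 Å (bond order 0.42), H7-C7 1.34 Å (bond order 0.47) and O5-H5 1.18 Å (bond order 0.45). The 93 steps of its class, computed alike, have a median of 51% for how far the four forming and breaking bonds have come at the saddle point, and eight of ten lie between 48% and 53%; here it is 49% on the mean: this step lies at the lower edge of that span, within a point of its end. Of these steps the half with a reaction energy of +5.8 kcal/mol or under has its saddle points at a median of 50%, the other half at 52%: in this class the bonds have come less far at the saddle points of the less uphill steps; this step is of the less uphill half. Beside two other classes computed alike, from the most downhill on, each with its median reaction energy and the median of how far the bonds have come at its saddle points: 382 steps of the kind a 1,3-dipolar cycloaddition of a nitrile sulfide to an alkyne: -75.1 kcal/mol, 18%; 39 steps of the kind an uncatalysed four-centre hydrosilylation of carbon dioxide: -12.1 kcal/mol, 49%; this step's own class, 93 steps: +5.8 kcal/mol, 51%. Eight of ten or more of the steps of this step's class keep within 3 points of its median; allow for as much on a next step of the class; less far the less uphill that next step is.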